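Note to self, one step worth keeping: `CC[C:7](=[O:6])[C@:5]([O-:2])([OH:9])[CH:1]1CCC1>>CC[C@:7]([O-:6])([C:5](=[O:2])[OH:9])[CH:1]1CCC1`.

On seeing the structures, the forecaster pictured an anionic tetrahedral adduct in which C1 would move from C5 to C7 through a transition state with C1 partly bonded to both carbons. It reasoned that the lone pair on O2 would collapse into a carbon-oxygen double bond as C1 left. It reasoned that the carbonyl on C7 would open during the same move and leave O6 as the new alkoxide. The forecaster thought the push from the alkoxide on C5 and the pull of the carbonyl on C7 would carry the whole change.

Then to the height of the barrier. A secondary carbon such as C1 should carry partial positive character reasonably well. The forecaster thought the ethyl group on C7 would be a weak donor that would raise the barrier a little. It expected a strong push from the alkoxide on C5. The forecaster reasoned that the surrounding water would temper that push somewhat. From these points the forecaster inferred a figure for the barrier.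

Then to the geometry. The forecaster expected the breaking bond C5-C1 to be stretched at the transition state. It expected C1-C7 to be somewhat longer, since bond breaking should run somewhat ahead of bond making. The step should trade an alkoxide and a ketone for a carboxylic acid carbon and a new alkoxide. The forecaster judged that exchange roughly balanced and concluded that the transition state would be central.

As drawn, from left to right, this step is a 1,2-shift of a carbon group in the hydroxide adduct of an aliphatic 1,2-diketone, the migration step of the benzilic acid rearrangement.

What the drawing itself gives: the ethyl group stays on C7, and the cyclobutyl ring travels with C1. On the left C5 bears O2, with the negative charge, and the hydroxyl O9. On the right the negative charge sits on O6. C5-C1 breaks and C1-C7 forms. O2-C5 rises to a double bond, and C7-O6 drops to a single bond.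

Now the height. Barriers are counted from the reactant at its lowest located minimum; unless something else is named they are given in electronic energy, in a conductor-like polarizable continuum model of water, at ωB97M-V/def2-TZVP//B3LYP-D3(BJ)/ma-def2-SVP (with p functions on hydrogen); the geometries were optimised in that medium too. The calculation gives a barrier in electronic energy above the reactant at its lowest located minimum at ωB97M-V/def2-TZVP//B3LYP-D3(BJ)/ma-def2-SVP (with p functions on hydrogen) in a conductor-like polarizable continuum model of water that comes to 24.9 kcal/mol. The blind forecast of 15.0 kcal/mol for the barrier in electronic energy above the reactant at its lowest located minimum at ωB97M-V/def2-TZVP//B3LYP-D3(BJ)/ma-def2-SVP (with p functions on hydrogen) in a conductor-like polarizable continuum model of water came out 9.9 kcal/mol too low. For the step as a whole there is a -4.5 kcal/mol reaction energy in electronic energy between the separate, relaxed molecules of the two sides at ωB97M-V/def2-TZVP//B3LYP-D3(BJ)/ma-def2-SVP (with p functions on hydrogen) in a conductor-like polarizable continuum model of water.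

On to the two bonds that matter. The one that breaks begins with a C5-C1 distance of 1.55 Å at the reactant end of the path, and the next stop is a C5-C1 distance of 2.11 Å at the transition state. The forecast of 1.95 Å for C5-C1 came out 0.16 Å too short. The one that forms finishes with a C1-C7 distance of 1.57 Å at the product end of the path, and on the way there stands a C1-C7 distance of 2.21 Å at the transition state. The forecast of 2.15 Å for C1-C7 came out 0.06 Å too short, which counts as a hit. C5-C1 at the transition state, 2.11 Å, is shorter than C1-C7, 2.21 Å.

The saddle point itself has a single imaginary frequency of 287i cm-1. Of the stretching of the two forming and breaking bonds in the imaginary mode, C5-C1 makes up 76%. Of the stretching of the two forming and breaking bonds in the imaginary mode, C1-C7 makes up 24%. The path has a single stage.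

By bond order is meant the Wiberg bond order in the IAO basis, by charge the IAO charge, at B3LYP-D3(BJ)/ma-def2-SVP (with p functions on hydrogen). The oxygens on the two carbons show an O2-C5 bond order of 1.45 at the transition state and a C7-O6 bond order of 1.48, and the hydroxyl oxygen has a C5-O9 bond order of 0.95. Atom by atom, the charges read as pairs: 0.38 e on C5 at the reactant end of the path against 0.43 e on C5 at the transition state. The migrating carbon has -0.13 e on C1 at the reactant end of the path against -0.19 e on C1 at the transition state. The receiving carbon has 0.36 e on C7 at the reactant end of the path against 0.29 e on C7 at the transition state.

Last, the migrating carbon's own two bonds, which show a C5-C1 bond order of 0.36 and a C1-C7 bond order of 0.28. As for the sequence, along the path C1-C7 lags behind C5-C1. At the transition state, C5-C1 is further along than C1-C7. C5-C1 stands at 62% of its change in bond order at the transition state. C1-C7 stands at 31% of its change in bond order. The two forming and breaking bonds have made 47% of their change in bond order on average. The blind forecast that the transition state would be central holds: the transition state is central.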